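`C/[N:5]=[C:3](\C(F)(F)F)[CH-:9][N+:1]#[C:2]C#N`

C2-N5 has to be made in `C/[N:5]=[C:3](\C(F)(F)F)[CH-:9][N+:1]#[C:2]C#N>>C[n:5]1[c:3](C(F)(F)F)[cH:9][n:1][c:2]1C#N`, while C2-N1 drops from a triple to a double bond, C3-N5 drops to a single bond and C9-C3 rises to a double bond. The step drawn here, read from left to right, is a ring closure of a C-imidoyl nitrile ylide to an imidazole. The reactant is an open chain with formal charges on two neighbouring atoms: C9, which carries one hydrogen, is drawn as a carbanion, and N1 is drawn as a positively charged nitrogen. C2 bears a cyano group. On its other side C9 is joined to C3, which bears a trifluoromethyl group. N5 carries a methyl group. The atoms C2, N1, C9, C3 and N5 make up a chain of five, with C2 and N5 at its ends. The new bond closes a five-membered ring, and the product is neutral. N5 now bears C2, C3 and the methyl group, and C2 stands between N1 and N5 in the ring.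

Both barriers are electronic energies in the gas phase, counted from the reactant at its lowest located minimum, on geometries from B3LYP-D3(BJ)/def2-SVP. 1.3 kcal/mol at B3LYP-D3(BJ)/def2-SVP, 1.5 kcal/mol at B3LYP-D3(BJ)/def2-TZVP: this step's barrier moves by +0.2 kcal/mol between the two. The moves of 77 steps computed alike in its class have the median +0.3 kcal/mol; eight of ten are found in the span from -0.1 kcal/mol to +0.8 kcal/mol: this step lies inside that span. The class's median move, +0.3 kcal/mol, is slight, and the allowance is what counts; the class's median added to the barrier at B3LYP-D3(BJ)/def2-SVP estimates the barrier at B3LYP-D3(BJ)/def2-TZVP for a next step computed alike, 0.5 kcal/mol being the allowance: eight of ten or more of the steps counted came within the allowance. The bare distance between this step's two barriers is 0.2 kcal/mol; the class's median added gives a sum of 1.6 kcal/mol, 0.1 kcal/mol away: within the allowance. This step does not belong to the 77 steps counted.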